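Notes to self, on one saddle point. Bonds to keep in view in `CCC(=O)[CH:3](C(=O)CC)[CH2:9][S@:2](C)=[O:7]>>CCC(=O)[C:3](C(=O)CC)=[CH2:9].C[S:2][OH:7]`: H3-O7 forms, H3-C3 breaks, C9-S2 breaks.

Reading the left side: C3 carries two carbonyl groups, the hydrogen H3 and the methylene carbon C9. C9 is bonded to S2, and S2 carries a methyl group and O7. Reading the right side: the former H3 now sits on O7, and S2 has let go of C9. That leaves a small molecule in which S2 still holds its methyl group and O7, and S2-O7 drops to a single bond. In the other product, C3-C9 rises to a double bond, and both carbonyl groups stay on C3.

The step drawn here, read from left to right, is a sulfoxide syn elimination.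

The saddle point and the minima on both sides were optimised at B3LYP-D3(BJ)/def2-SVP, and every other level here is a single point on those structures. What is open: how high is this barrier at each level, how far apart do the numbers lie, and what does each level give for the reaction energy?

Convention first: unless something else is named, an energy here is an electronic energy at B3LYP-D3(BJ)/def2-SVP in the gas phase and a barrier is counted from the reactant at its lowest located minimum.

On the optimised structures, the calculation gives an 11.3 kcal/mol barrier above the reactant at its lowest located minimum, in electronic energy at B3LYP-D3(BJ)/def2-SVP in the gas phase. The first single point brings a 16.1 kcal/mol barrier above the reactant at its lowest located minimum, in electronic energy at M06-2X/6-31G(d)//B3LYP-D3(BJ)/def2-SVP in the gas phase. Next on my list comes a 15.4 kcal/mol barrier above the reactant at its lowest located minimum, in electronic energy at M06-2X/6-311+G(d,p)//B3LYP-D3(BJ)/def2-SVP in the gas phase. The remaining single point brings a 10.0 kcal/mol barrier above the reactant at its lowest located minimum, in electronic energy at PBE0-D3(BJ)/def2-SVP//B3LYP-D3(BJ)/def2-SVP in the gas phase.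

Now the two sides of the step, taken as separate molecules. The optimised structures have a reaction energy of 14.4 kcal/mol between the separate, relaxed molecules of the two sides, in electronic energy at B3LYP-D3(BJ)/def2-SVP in the gas phase. The same list of levels continues with a reaction energy of 16.0 kcal/mol between the separate, relaxed molecules of the two sides, in electronic energy at M06-2X/6-31G(d)//B3LYP-D3(BJ)/def2-SVP in the gas phase. Then there is a reaction energy of 12.7 kcal/mol between the separate, relaxed molecules of the two sides, in electronic energy at M06-2X/6-311+G(d,p)//B3LYP-D3(BJ)/def2-SVP in the gas phase. The list closes with a reaction energy of 18.7 kcal/mol between the separate, relaxed molecules of the two sides, in electronic energy at PBE0-D3(BJ)/def2-SVP//B3LYP-D3(BJ)/def2-SVP in the gas phase.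

Back to the barrier, and how far each level sits from the level of the geometry, in the same order. From B3LYP-D3(BJ)/def2-SVP to M06-2X/6-31G(d)//B3LYP-D3(BJ)/def2-SVP the barrier, counted from the reactant at its lowest located minimum, rises by 4.8 kcal/mol; both barriers are in electronic energy in the gas phase. Then, from B3LYP-D3(BJ)/def2-SVP to M06-2X/6-311+G(d,p)//B3LYP-D3(BJ)/def2-SVP the barrier, counted from the reactant at its lowest located minimum, rises by 4.1 kcal/mol; both barriers are in electronic energy in the gas phase. And for the remaining level, from B3LYP-D3(BJ)/def2-SVP to PBE0-D3(BJ)/def2-SVP//B3LYP-D3(BJ)/def2-SVP the barrier, counted from the reactant at its lowest located minimum, falls by 1.3 kcal/mol; both barriers are in electronic energy in the gas phase. Outside that comparison, ωB97M-V/def2-TZVP, which benchmarks usually find more accurate, gives this step a barrier of 19.3 kcal/mol and a reaction energy of +20.8 kcal/mol on the same geometries.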